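This step is drawn as `[H]/[N:1]=[CH:9]/[CH:7]1C[CH:6]1[CH2:2]C>>C/[CH:2]=[CH:6]\C/[CH:7]=[CH:9]/[NH2:1]`. By its class are meant the steps of two public data sets, computed anew, that share its pattern of bonds formed, broken and changed in order between the same elements.

What sits at the reacting atoms? The reactant is a cyclopropane with substituents on two neighbouring ring carbons. C7 bears one hydrogen and the imine carbon C9. C9 bears one hydrogen and a double bond to N1, and N1 bears one hydrogen. C6 bears one hydrogen and an ethyl group, whose methylene carbon is C2. Besides its methyl group, C2 holds H2 and one further hydrogen. The third ring atom is an unlabelled methylene carbon, bonded to both C6 and C7. Neither molecule carries a formal charge.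

Which ring bond is lost? C7-C6 breaks, the bond between the two substituted ring carbons. The unlabelled methylene carbon keeps its two carbon neighbours, and the three-membered ring is gone.

Where does the hydrogen go? C2-H2 breaks and N1-H2 forms: H2 passes from the ethyl group to the imine nitrogen.

What becomes of the double bonds? N1-C9 drops to a single bond, C9-C7 rises to a double bond, and C6-C2 rises to a double bond.

What is new in the product? It is an open chain with an amino group at N1, and the unlabelled methylene carbon stands between the two carbon-carbon double bonds. C2, C6, C7 and C9 each end with one hydrogen, and the methyl group stays on C2.

Which atoms make up the ring at the saddle point? There the reacting atoms form a ring of six atoms: N1, C9, C7, C6, C2 and H2.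

Gas phase, electronic energies, barriers from the minimum at the reactant end of the path; the geometries come from B3LYP-D3(BJ)/def2-SVP.

Between M06-2X/def2-TZVP and ωB97M-V/def2-TZVP this step's barrier moves by +0.6 kcal/mol: from 49.6 kcal/mol to 50.2 kcal/mol.

In its class, 41 steps computed alike, the same change comes to +1.7 kcal/mol in the median and to between +0.6 kcal/mol and +2.3 kcal/mol in eight of ten: this step lies at the lower edge of that span.

For a next step of this class computed alike: add the class's median to the barrier at M06-2X/def2-TZVP and allow for 1.1 kcal/mol: in eight of ten or more of these steps the sum lay that near the barrier at ωB97M-V/def2-TZVP.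

On this step itself 49.6 kcal/mol with the median added gives 51.3 kcal/mol, 1.1 kcal/mol from the 50.2 kcal/mol at ωB97M-V/def2-TZVP: within that allowance; taken as it is, the barrier at M06-2X/def2-TZVP misses that at ωB97M-V/def2-TZVP by 0.6 kcal/mol; this step is itself among the 41 steps counted.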